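Bonds first, and I read them off the drawing: `C[C:6](/[CH:1]=[C:7](/c1ccc(C#N)cc1)[CH:8]=[CH2:9])=[C:3]=O>>C[C:6]1=[CH:1][C:7](c2ccc(C#N)cc2)=[CH:8][CH2:9][C:3]1=O`. One new bond has to be made, C3-C9. It ties the two ends of the open chain to each other. Nothing has to be broken outright: every atom keeps the neighbours it has. The rest is a reshuffling of double bonds. C3-C6 drops to a single bond. C1-C7 drops to a single bond. C8-C9 drops to a single bond. C6-C1 rises to a double bond. C7-C8 rises to a double bond. C3 keeps its oxygen as a carbonyl group. The methyl group stays on C6, and the aryl ring with its cyano group stays on C7. The product carries a six-membered carbon ring.

The step drawn here, read from left to right, is a six-electron ring closure of a dienylketene to a cyclohexa-2,4-dienone.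

Three things stay open for me. How high is the barrier to closing C3-C9? How far does that height depend on the way I compute it? And where does the step end? One saddle point can be quoted as several different numbers, so I fix my terms now. Barriers are counted from the minimum at the reactant end of the path; unless something else is named they are given in electronic energy, in the gas phase, at ωB97M-V/def2-TZVP//B3LYP-D3(BJ)/def2-SVP.

For this saddle point the calculation finds a barrier in electronic energy above the minimum at the reactant end of the path at ωB97M-V/def2-TZVP//B3LYP-D3(BJ)/def2-SVP in the gas phase that comes to 10.1 kcal/mol. I keep that as my reference and move on.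

Now I take the same three structures through the other levels. With the saddle point and the minima on both sides kept as optimised at B3LYP-D3(BJ)/def2-SVP, the barrier in electronic energy above the minimum at the reactant end of the path in the gas phase comes to 6.4 kcal/mol at B3LYP-D3(BJ)/def2-SVP, 7.4 kcal/mol at B3LYP-D3(BJ)/def2-TZVP, 10.2 kcal/mol at ωB97X-D/6-311+G(d,p), 9.4 kcal/mol at ωB97X-D/def2-SVP and 10.1 kcal/mol at ωB97M-V/def2-TZVP.

Next I go through the shifts one at a time, each measured from the level of the geometries. My first comparison stays in one family: set against B3LYP-D3(BJ)/def2-SVP, B3LYP-D3(BJ)/def2-TZVP//B3LYP-D3(BJ)/def2-SVP moves the barrier, counted from the minimum at the reactant end of the path, by 1.0 kcal/mol, which counts as about the same, both in electronic energy in the gas phase. I turn to the second family on the small basis. Set against B3LYP-D3(BJ)/def2-SVP, ωB97X-D/def2-SVP//B3LYP-D3(BJ)/def2-SVP raises the barrier, counted from the minimum at the reactant end of the path, by 3.0 kcal/mol, both in electronic energy in the gas phase. One more pairing remains. Set against B3LYP-D3(BJ)/def2-SVP, ωB97X-D/6-311+G(d,p)//B3LYP-D3(BJ)/def2-SVP raises the barrier, counted from the minimum at the reactant end of the path, by 3.8 kcal/mol, both in electronic energy in the gas phase.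

Last comes the medium. The first solvent has two treatments. Going from the gas phase to a conductor-like polarizable continuum model of toluene at B3LYP-D3(BJ)/def2-SVP, in electronic energy, moves the barrier, counted from the minimum at the reactant end of the path, by 0.3 kcal/mol, which counts as about the same. I write down its second treatment as well. Going from the gas phase to the SMD (solvation model based on density) continuum model of toluene at B3LYP-D3(BJ)/def2-SVP, in electronic energy, moves the barrier, counted from the minimum at the reactant end of the path, by 0.5 kcal/mol, which counts as about the same. The second solvent gets the same pair. Going from the gas phase to a conductor-like polarizable continuum model of acetonitrile at B3LYP-D3(BJ)/def2-SVP, in electronic energy, moves the barrier, counted from the minimum at the reactant end of the path, by 0.6 kcal/mol, which counts as about the same. I finish the medium with its partner. Going from the gas phase to the SMD (solvation model based on density) continuum model of acetonitrile at B3LYP-D3(BJ)/def2-SVP, in electronic energy, moves the barrier, counted from the minimum at the reactant end of the path, by 0.8 kcal/mol, which counts as about the same.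

That leaves the end of the path, the closed ring.

The closure has a reaction energy of -32.4 kcal/mol in electronic energy between the minima at the two ends of the path at B3LYP-D3(BJ)/def2-SVP in the gas phase.

The closure shows a reaction energy of -33.0 kcal/mol in electronic energy between the minima at the two ends of the path at ωB97M-V/def2-TZVP//B3LYP-D3(BJ)/def2-SVP in the gas phase.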